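`O=c1o[cH:5][cH:1][cH:9][cH:6]1.CC(=O)/[CH:7]=[CH:3]/Cl`

Notes to self on this step. C5 carries the ring oxygen of the lactone, and C6 is bonded to the lactone carbonyl carbon. C1 and C9 are the two ring carbons between C5 and C6. On the other partner, C7 carries the acetyl group and C3 carries the chlorine. The step as drawn: `O=c1o[cH:5][cH:1][cH:9][cH:6]1.CC(=O)/[CH:7]=[CH:3]/Cl>>CC(=O)[C@@H:7]1[C@H:6]2C(=O)O[C@H:5]([CH:1]=[CH:9]2)[C@H:3]1Cl`. The step drawn here, read from left to right, is a Diels-Alder reaction of a 2-pyrone with an alkene. C6-C7 and C5-C3 are the new bonds. C7-C3 drops to a single bond, C9-C1 rises to a double bond, and C6-C9 and C1-C5 drop to single bonds.

Now what one would guess from these structures alone. The forecaster expected a single stage through one saddle, because nothing on either partner should hold a zwitterion or a diradical for long. The forecaster reasoned, mistakenly, that the ring oxygen would push density onto C5 and that C6 next to the carbonyl would be the poorer donor; in fact that oxygen pushes density onto C1 and C6, and C6 is the nucleophilic end of the diene. The acetyl group should pull density from the alkene and should leave C3 the poorest site in electrons, with the chlorine adding a little further pull. The forecaster concluded that C5-C3 would change ahead of C6-C7 within that same stage. The transition state should lie around the middle of the path, with the forming bonds moderately stretched. The forecaster expected the lactone diene to need a higher barrier than a plain diene would, and it expected the activated alkene to bring that barrier back down.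

Now the path. What follows is electronic energy at B3LYP-D3(BJ)/def2-SVP in the gas phase, with each barrier counted from the complex of the two partners, wherever nothing else is named. The charges are IAO charges and the bond orders are of Wiberg's kind, in the IAO basis. Take C6-C7 and C5-C3 in the calculation: the point at 4% of the stretch of the path in which the bonds change has an electronic energy at B3LYP-D3(BJ)/def2-SVP in the gas phase of 10.6 kcal/mol above the complex of the two partners, with 2.71 Å for C6-C7 (bond order 0.05), 2.59 Å for C5-C3 (0.07).

Where does the top of the climb lie? The transition state is reached at 47% of the stretch of the path in which the bonds change. How high is that saddle? Computed, the climb comes out as a barrier of 26.6 kcal/mol above the complex of the two partners, in electronic energy at ωB97M-V/def2-TZVP//B3LYP-D3(BJ)/def2-SVP in the gas phase. Beside it stands a barrier of 24.8 kcal/mol above the complex of the two partners, in electronic energy at B3LYP-D3(BJ)/def2-SVP in the gas phase. The blind forecast of 22.0 kcal/mol for the barrier in electronic energy above the complex of the two partners at B3LYP-D3(BJ)/def2-SVP in the gas phase turned out 2.8 kcal/mol too low. The blind forecast that the transition state would be central holds: early or late is judged here by the bond orders: on average the two forming bonds have come 41% of their way at the transition state (early under 40%, late over 60%), which makes it central; the place on the way, in per cent of the stretch, is a second measure.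

Do C6-C7 and C5-C3 change together or one after the other? C6-C7 reaches half of its change at 58% of the stretch of the path in which the bonds change, and C5-C3 reaches half of its change at 48% of that stretch. On the sequence, the blind forecast that C5-C3 would change before C6-C7 along the path has the numbers leaning for it: they put C5-C3 ahead, though not by enough on every measure for a firm call. The forecast that the path would run in one stage holds: along the path the bonds change in one stage.

Back to C6-C7 and C5-C3 once more: the point at 77% of the stretch of the path in which the bonds change has an electronic energy at B3LYP-D3(BJ)/def2-SVP in the gas phase of 9.4 kcal/mol above the complex of the two partners, with 2.06 Å for C6-C7 (bond order 0.66), 1.66 Å for C5-C3 (0.88). The path goes on beyond the point at 77% of that stretch: the energy there is still 23.1 kcal/mol above the minimum at the product end of the path. Overall, the calculation gives a reaction energy of -13.7 kcal/mol between the minima at the two ends of the path, in electronic energy at B3LYP-D3(BJ)/def2-SVP in the gas phase. B3LYP-D3(BJ)/def2-SVP puts this step's reaction energy too high: on the same geometries ωB97M-V/def2-TZVP gives -21.6 kcal/mol.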